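Set out the two ways in which `C[CH:1]=[N+:5]=[N-:6]` can add across the triple bond of `C[C:4]#[C:3]C(C)C`, and compare their transition states and barriers.

Both paths start from these same two molecules, and they differ in one thing: which alkyne carbon ends up bonded to which end of the diazo unit. In the diazo compound, C1 carries a methyl group and a hydrogen and is joined to N5, and N5 is joined to the terminal N6. In the alkyne, C3 bears the isopropyl group and C4 bears the methyl group. Path 2 is drawn as `C[CH:1]=[N+:5]=[N-:6].CC(C)[C:3]#[C:4]C>>CC(C)[C:3]1=[C:4](C)[N:6]=[N:5][C@@H:1]1C`. Here C1-C3 forms and N6-C4 forms. The carbon with the isopropyl group then stands next to C1 in the ring. Path 1 is drawn as `C[CH:1]=[N+:5]=[N-:6].CC(C)[C:3]#[C:4]C>>CC(C)[C:3]1=[C:4](C)[C@H:1](C)[N:5]=[N:6]1`. Here C1-C4 forms and N6-C3 forms. The carbon with the isopropyl group then stands next to N6 in the ring.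

Each product holds a five-membered ring of C1, N5, N6, C3 and C4. On both paths C1-N5 drops to a single bond, and C3-C4, drawn triple in the alkyne, is drawn double in the ring. At each transition state the reacting atoms form a ring of five atoms.

For all that concerns bond change and charge below, charges are IAO charges and bond orders are Wiberg bond orders in the IAO basis, at B3LYP-D3(BJ)/def2-SVP. Three things are open. How far has each path come at its transition state? How high is each barrier? And how does the charge lie on the alkyne carbons on each path?

As to how far each path has come, the transition state is early in both paths.

The energies come next, and here the level is ωB97M-V/def2-TZVP//B3LYP-D3(BJ)/def2-SVP in the gas phase, energies are told in electronic energy and a barrier is measured from the separated molecules, save where something else is named. For the two transition states, the calculation finds that the barrier in electronic energy above the separated molecules at ωB97M-V/def2-TZVP//B3LYP-D3(BJ)/def2-SVP in the gas phase on path 2, 17.3 kcal/mol, and that on path 1, 17.1 kcal/mol, are about the same. Expressed as a gap, the barrier in electronic energy above the separated molecules at ωB97M-V/def2-TZVP//B3LYP-D3(BJ)/def2-SVP in the gas phase of path 1 and that of path 2 lie 0.2 kcal/mol apart, which counts as about the same. On the verdict, path 1 and path 2 lie too close to name a winner.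

What then sets the two transition states apart? Taking the two paths side by side, the two paths are about the same in the mean share of their change in bond order that the two forming bonds have made, the charge on C1, the charge on N6 and the synchronicity, all at the transition state. The remaining contrast lies in the alkyne carbons, whose new partners differ from path to path. On path 2, where C3 meets C1 and C4 meets N6, the alkyne carbons carry -0.10 e on C3 at the transition state of path 2 and -0.07 e on C4. On path 1, where C4 meets C1 and C3 meets N6, they carry -0.09 e on C4 at the transition state of path 1 and -0.08 e on C3.

The two products are different ring isomers, and each step has its own reaction energy. Path 2 has a reaction energy on path 2 of -57.6 kcal/mol in electronic energy between the separate, relaxed molecules of the two sides at ωB97M-V/def2-TZVP//B3LYP-D3(BJ)/def2-SVP in the gas phase. Path 1 has a reaction energy on path 1 of -58.6 kcal/mol in electronic energy between the separate, relaxed molecules of the two sides at ωB97M-V/def2-TZVP//B3LYP-D3(BJ)/def2-SVP in the gas phase.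

Beside the first pair of barriers stands a second: the barrier in electronic energy above the separated molecules at B3LYP-D3(BJ)/def2-SVP in the gas phase on path 2, 14.0 kcal/mol, and that on path 1, 13.9 kcal/mol, are about the same.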